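Let us begin at the reactant end of the path, with the molecule as drawn: `c1ccc([C:2](=[CH2:5])/[CH:3]=[CH:1]\[CH:4]=[CH:7]/[CH3:9])nc1`. What do you see? A pyridine ring, attached through the carbon next to its nitrogen to C2. C2 carries a methylene end, C5, joined to it by a double bond. From C2 a chain runs on through C3, C1, C4 and C7 to C9, a methyl carbon, and H9 is one of the hydrogens on C9. Take a pencil and count the carbons along that chain: C5, C2, C3, C1, C4, C7, C9, seven in all.

Now look at the other side: `c1ccc(/[C:2]([CH3:5])=[CH:3]/[CH:1]=[CH:4]\[CH:7]=[CH2:9])nc1`. Here the former H9 is bonded to C5, which is now a methyl carbon, and C9 is the methylene end. Is the pyridine ring touched? Its bonds are drawn alike on both sides, and the labels stand on the chain alone.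

Which bonds must change? H9-C9 breaks and H9-C5 forms. Along the chain you can read the rest off the drawing: C3-C2, C4-C1 and C9-C7 each rise to a double bond, while C2-C5, C1-C3 and C7-C4 each drop to a single bond. As drawn, from left to right, this step is a [1,7]-sigmatropic hydrogen shift.

Two conventions now, for everything that comes. Barriers are counted from the minimum at the reactant end of the path; unless something else is named they are given in electronic energy, in the gas phase, at B3LYP-D3(BJ)/def2-SVP. The bond orders are of Wiberg's kind, in the IAO basis and the charges are IAO charges.

On to the path itself. The path has a single stage. Keep your eye on H9, between C9 and C5. 24% into the stretch of the path in which the bonds change, the electronic energy at B3LYP-D3(BJ)/def2-SVP in the gas phase stands at 7.3 kcal/mol above the minimum at the reactant end of the path; H9-C5 is 1.76 Å long (bond order 0.10), H9-C9 is 1.12 Å long (0.83).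

Where does the transition state lie? The transition state lies at 52% of the stretch of the path in which the bonds change. And how do H9-C5 and H9-C9 stand there? 52% into the stretch of the path in which the bonds change, the electronic energy at B3LYP-D3(BJ)/def2-SVP in the gas phase stands at 15.3 kcal/mol above the minimum at the reactant end of the path; H9-C5 is 1.36 Å long (bond order 0.45), H9-C9 is 1.36 Å long (0.46).

How far have the two bonds to H9 changed at that point? The two forming and breaking bonds have made 50% of their change in bond order at the transition state, on average: by that measure (under 40% early, over 60% late) it is central; where it lies on the way, in per cent of the stretch, is another measure.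

How high is the barrier, then? You are looking at a 15.3 kcal/mol barrier in electronic energy above the minimum at the reactant end of the path at B3LYP-D3(BJ)/def2-SVP in the gas phase. Beside it stands a 23.7 kcal/mol barrier in electronic energy above the minimum at the reactant end of the path at ωB97M-V/def2-TZVP//B3LYP-D3(BJ)/def2-SVP in the gas phase.

Stay with H9 for one more look, and read H9-C5 and H9-C9 again. 96% into the stretch of the path in which the bonds change, the electronic energy at B3LYP-D3(BJ)/def2-SVP in the gas phase stands at 3.9 kcal/mol above the minimum at the reactant end of the path; H9-C5 is 1.11 Å long (bond order 0.87), H9-C9 is 1.94 Å long (0.06). The point at 96% of that stretch is not the path's end: its energy stands 4.2 kcal/mol above the minimum at the product end of the path. The step comes out with a -0.3 kcal/mol reaction energy in electronic energy between the minima at the two ends of the path at B3LYP-D3(BJ)/def2-SVP in the gas phase.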